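Start with what the forecaster could see, and what it could not. It had the structures, the bonds that change, the level and the medium, and it had no number from the calculation. Here is the reaction as drawn: `O=[N+]([O-])c1ccc([C@@:7]2(C(F)(F)F)[CH2:6][C:5](=O)[O:8]2)cc1>>O=[C:5]=[O:8].O=[N+]([O-])c1ccc([C:7](C(F)(F)F)=[CH2:6])cc1`.

As drawn, from left to right, this step is a loss of carbon dioxide from a beta-lactone ([2+2] cycloreversion to an alkene).

Read the left side with me. What sits in the ring? Four atoms: C7, C6, C5 and O8, with a carbonyl oxygen on C5. C7 carries a para-nitrophenyl group and a trifluoromethyl group, and C6 is a methylene. On the right you find carbon dioxide, built from C5, O8 and the carbonyl oxygen, and an alkene between C7 and C6. Two ring bonds break, C6-C5 and C7-O8. What could nobody read off this drawing? The height of the barrier, the lengths of those two bonds at the transition state, and the place of that transition state along the path.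

Now follow the forecaster. It reasoned that C7 would become electrophilic as O8 takes the electron pair. It thought the para-nitrophenyl group could spread positive charge at C7 only poorly. It reasoned that the trifluoromethyl group should work strongly against that charge as well. The forecaster argued that opening the four-membered ring and expelling carbon dioxide should lower the barrier. The forecaster judged that the two groups on C7 would push it back up, and it guessed a figure from that balance. The forecaster expected C7-O8 to be the longer of the two bonds at the transition state, since its heterolytic stretching should lead. It expected C6-C5 to be stretched less. The forecaster concluded that the transition state should be central, since both bonds would be considerably stretched and the alkene partly formed while the fragments would still be unseparated.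

Now to the calculation, and to the energies first. The level is M06-2X/def2-TZVP//B3LYP-D3(BJ)/def2-SVP in the gas phase and the energies are given in enthalpy, unless something else is named; a barrier is counted from the minimum at the reactant end of the path. Where does the step end? For the whole step the calculation gives a reaction energy in enthalpy between the minima at the two ends of the path at M06-2X/def2-TZVP//B3LYP-D3(BJ)/def2-SVP in the gas phase that comes to -14.5 kcal/mol. And how high is the climb on the way there? The computed path has a barrier in enthalpy above the minimum at the reactant end of the path at M06-2X/def2-TZVP//B3LYP-D3(BJ)/def2-SVP in the gas phase that comes to 46.1 kcal/mol. The blind forecast of 38.0 kcal/mol for the barrier in enthalpy above the minimum at the reactant end of the path at M06-2X/def2-TZVP//B3LYP-D3(BJ)/def2-SVP in the gas phase came out 8.1 kcal/mol too low.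

Next, the geometry, beginning with the carbon-carbon bond in the ring. The computed path starts from C6-C5 at 1.53 Å at the reactant end of the path and arrives at C6-C5 at 1.75 Å at the transition state. The forecast of 1.90 Å for C6-C5 came out 0.15 Å too long, which counts as a hit. What about the carbon-oxygen bond? The optimised structures have C7-O8 at 1.45 Å at the reactant end of the path and C7-O8 at 2.20 Å at the transition state. The forecast of 2.10 Å for C7-O8 came out 0.10 Å too short, which counts as a hit.

Lengths are one measure of a bond, and bond orders are another. Bond orders are Wiberg bond orders in the IAO basis and charges are IAO charges, at B3LYP-D3(BJ)/def2-SVP. At the saddle point you find C6-C5 with a bond order of 0.59 at the transition state and C7-O8 with a bond order of 0.18. Beside them stand C6-C7 with a bond order of 1.22 and O8-C5 with a bond order of 1.48. How far have the two breaking bonds come? C6-C5 stands at 37% of its change in bond order, and C7-O8 stands at 81% of its change in bond order. The two breaking bonds have made 59% of their change in bond order on average, with a synchronicity of 0.63 at the transition state. Along the path the bonds change in one stage. As for the place of the saddle point along the path, the blind forecast that the transition state would be central holds: this is a central transition state.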